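Take the step you asked about: `[Au+:1]<-1(<-[C:4](CN[C:5](=[O:6])CN2C(=O)/C(SC2=S)=C/c2c(Cl)nc3ccc(Cl)cc3c2)#[CH:3]1)<-[P:2](C(C)C)(C(C)C)C(C)C>>[Au:1](/[CH:3]=[C:4]1/[O:6][C:5](=[NH+]C1)CN1C(/C(SC1=S)=C/c1cc2cc(Cl)ccc2nc1Cl)=O)<-[P:2](C(C)C)(C(C)C)C(C)C`. Start at the dichloroquinoline, whose ring carbon carries a carbon-carbon double bond into a rhodanine ring. The nitrogen of that ring bears a methylene, which leads to the amide carbon C5 with its oxygen O6. The amide nitrogen bears another methylene, and that one is bonded to C4, the inner end of the alkyne C4-C3 on Au1. Arrows in the drawing mark ligand atoms that lend electrons to the metal, and neighbouring carbons with arrows are held side-on as one unit. The ligands of Au1 at the start include triisopropylphosphine. What happens here is the closure of a five-membered ring by an amide oxygen on a gold-bound alkyne. As drawn, C4-O6 forms, and Au1-C4 breaks. The source of both energies and geometries is OrbMol v2 (a neural network potential). The complex is a cation with one charge, taken without a counterion.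

The forecaster had the drawing, the kind of step, the method and a note on the starting form, and no number. The forecaster reasoned that the electron-rich phosphine made gold somewhat less electrophilic but would strongly stabilise the vinyl gold product, with Au1 holding C3 in a firm sigma bond. It judged the bulk of the isopropyl groups of little account for the ring being formed. It saw the closure as an easy exo attack on C4, with the amide a good oxygen nucleophile, slightly weakened by the electron-poor lactam on the neighbouring methylene. It reckoned that the charge would move from the metal into the new ring, spread across O6, C5 and the protonated nitrogen, and that this stayed favourable for the bare cation. The forecaster set folded contacts in the starting form, ring strain and the lost hold of the alkyne on the metal against that gain, and it expected a modest barrier and moderate exothermicity as a carbon-oxygen sigma bond replaced a pi bond. It pictured an early to central saddle point, with C4-O6 still well above its final length and gold slipped toward C3, stretching Au1-C4.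

OrbMol v2 aims to copy ωB97M-V/def2-TZVPD, and a small network taught at this level on like steps corrected its electronic energies. Zero-point energy is left out of the electronic energies. Gas-phase electronic energy is meant, measured from the starting form. The calculation finds a 15.5 kcal/mol barrier. A single starting conformer lies behind the barrier. On the barrier the forecaster named 12.0 kcal/mol, which is 3.5 kcal/mol too low. The end lies 1.9 kcal/mol above the start, with a barrier that comes to 13.6 kcal/mol for the way back. For end minus start the guess was -13.0 kcal/mol, 14.9 kcal/mol too low. C4-O6 is 2.10 Å at the top and 1.47 Å at the finish. On C4-O6 in the transition state the forecaster gave 2.02 Å, which is 0.08 Å too short. Au1-C4 measures 2.72 Å at the top, against 2.32 Å at the outset and 3.01 Å at the finish. On Au1-C4 in the transition state the forecaster offered 2.62 Å, which is 0.10 Å too short. Au1-C3 reads 2.12 Å at the top, against 2.28 Å at the outset and 2.06 Å at the finish. At the outset C3-C4 is 1.22 Å, at the top 1.25 Å, at the finish 1.31 Å. O6-C5 is 1.22 Å at the outset, 1.23 Å at the top and 1.28 Å at the finish. The angle P2-Au1-C3 goes from 177° at the top to 179° at the finish.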